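Student: How high is the barrier when the methylamino group in `[H]/[N:3]=[C:2]([NH:7]C)/[C:4](N)=[N:1]/N` moves from carbon over to nitrogen, and what does the transition state look like?

Tutor: Let us begin where a forecaster began who saw the structures alone and no number. The forecaster pictured a shift of an amino group across three atoms. The drawn structures say what has to happen. N7, the nitrogen that carries the methyl group, is bonded to C2 in the reactant. In the product `C[NH:7][N:1](N)[C:4](N)=[C:2]=[NH:3]` it is bonded to N1. The N7-C2 bond breaks and the N7-N1 bond forms. C2 is joined to C4 and C4 to N1, so the reacting atoms N7, C2, C4 and N1 close a ring of four atoms at the transition state. C4-C2 rises to a double bond, and C4-N1 drops to a single bond.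

From there the forecaster reasoned toward the energy. It reasoned that a migrating nitrogen would overlap poorly with both ends of a ring of four atoms. The forecaster thought that the new nitrogen-nitrogen bond should be weak, while the carbon-nitrogen bond to be given up should be reinforced by its neighbours. The forecaster concluded that the product should lie above the reactant, and that the barrier should be set accordingly. For the geometry, the forecaster inferred that the transition state would look like the product. It expected the new bond to nitrogen to be largely made, and it expected the old bond to carbon to be stretched substantially. Of the two distances, the breaking one was expected to be the longer.

Now to the calculation, geometry to begin with. The migrating nitrogen starts with an N7-C2 distance of 1.36 Å at the reactant end of the path. At the saddle point the calculation gives N7-N1 at 1.71 Å and N7-C2 at 1.54 Å at the transition state. The guess that the breaking distance would be the longer of the two does not hold. The new bond ends with an N7-N1 distance of 1.40 Å at the product end of the path. The saddle point has a single imaginary frequency of 376i cm-1, and in that motion N7-N1 makes up 90% of the stretching of the two forming and breaking bonds in the imaginary mode.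

How far has each bond changed? A word on the measures: the charges are IAO charges and the bond orders are of Wiberg's kind, in the IAO basis, at B3LYP-D3(BJ)/def2-SVP. The calculation gives an N7-N1 bond order of 0.70 at the transition state and an N7-C2 bond order of 0.81. Counted as progress, N7-N1 stands at 68% of its change in bond order, and N7-C2 stands at 33% of its change in bond order. For the pair, on average the two forming and breaking bonds stand at 51% of their change in bond order. The charges move as well: the calculation gives N7 with a charge of -0.32 e at the reactant end of the path and N7 with a charge of -0.12 e at the transition state.

Then the energy you asked about. The convention comes once: the level is ωB97M-V/def2-TZVP//B3LYP-D3(BJ)/def2-SVP in the gas phase and the energies are given in electronic energy, unless something else is named; a barrier is counted from the minimum at the reactant end of the path. For the shift the calculation gives a barrier of 96.1 kcal/mol in electronic energy above the minimum at the reactant end of the path at ωB97M-V/def2-TZVP//B3LYP-D3(BJ)/def2-SVP in the gas phase. For the whole step it gives a reaction energy of 69.1 kcal/mol in electronic energy between the minima at the two ends of the path at ωB97M-V/def2-TZVP//B3LYP-D3(BJ)/def2-SVP in the gas phase.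

What remains is to go through the forecast item by item. On the barrier: the blind forecast of 50.0 kcal/mol for the barrier in electronic energy above the minimum at the reactant end of the path at ωB97M-V/def2-TZVP//B3LYP-D3(BJ)/def2-SVP in the gas phase came out 46.1 kcal/mol too low. On the forming bond: the blind forecast of 1.85 Å for N7-N1 at the transition state came out 0.14 Å too long, which counts as a hit. On the breaking bond: the forecast of 2.00 Å for N7-C2 came out 0.46 Å too long. On the position of the saddle point along the path: the blind forecast that the transition state would be late does not hold: this is a central transition state.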